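I start with the reaction as drawn: `C/[N:1]=[N+:4](\C)[N-:3]C(=O)CC#N.FC(F)(F)[C:2]#[CH:7]>>C[N:1]1[N:4](C)[N:3](C(=O)CC#N)[C:2](C(F)(F)F)=[CH:7]1`. N1 carries a methyl group. N4 carries a methyl group and the formal positive charge. N3 carries the formal negative charge and a cyanoacetyl group. On the alkyne, C2 bears the trifluoromethyl group and C7 bears a hydrogen.

I commit to the bonds. N1-C7 forms. N3-C2 forms. N1-N4 drops to a single bond. C7-C2 drops to a double bond. The atoms N1, N4, N3, C2 and C7 end up in a ring of five. The step drawn here, read from left to right, is a 1,3-dipolar cycloaddition of an azimine to an alkyne.

How high is the climb? The forecaster reasoned that the acyl group would damp the nucleophilicity of N3. The forecaster argued that the trifluoromethyl group would lower the frontier orbitals of the alkyne. Joining N3 to C2 should be a poor match, since a nucleophile would prefer the other carbon. Bending the linear alkyne should add a further cost. The barrier should therefore sit above that of a well-matched cycloaddition.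

And the end of the path? The forecaster reasoned that two pi bonds would give way to two sigma bonds from nitrogen to carbon. That trade should make the reaction energy negative. The forecaster judged that nitrogen lone-pair repulsion in the ring would hold the release back.

Now I fix my terms: barriers are counted from the separated molecules; unless something else is named they are given in electronic energy, in the gas phase, at ωB97M-V/def2-TZVP//B3LYP-D3(BJ)/def2-SVP. The calculation gives a barrier of 10.4 kcal/mol in electronic energy above the separated molecules at ωB97M-V/def2-TZVP//B3LYP-D3(BJ)/def2-SVP in the gas phase. The blind forecast of 21.0 kcal/mol for the barrier in electronic energy above the separated molecules at ωB97M-V/def2-TZVP//B3LYP-D3(BJ)/def2-SVP in the gas phase came out 10.6 kcal/mol too high.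

I move the starting point. Now I find a barrier of 15.1 kcal/mol in electronic energy above the complex of the two partners at ωB97M-V/def2-TZVP//B3LYP-D3(BJ)/def2-SVP in the gas phase. I check the gap between the two zeros at the geometry's own level. Counted from the complex of the two partners the barrier in electronic energy at B3LYP-D3(BJ)/def2-SVP in the gas phase is 6.8 kcal/mol higher than counted from the separated molecules. One caution: in a basis of this size each partner borrows the other's basis functions once the two are close, which lowers the complex and the transition state by a few kcal/mol against the separated molecules (basis-set superposition).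

Next I keep the geometries and change the level. With the saddle point and the minima on both sides kept as optimised at B3LYP-D3(BJ)/def2-SVP, the barrier in electronic energy above the separated molecules in the gas phase comes to 5.1 kcal/mol at B3LYP-D3(BJ)/def2-SVP, 4.7 kcal/mol at B3LYP-D3(BJ)/6-31G(d), 10.3 kcal/mol at B3LYP-D3(BJ)/def2-TZVP, 11.3 kcal/mol at M06-2X/def2-TZVP and 10.4 kcal/mol at ωB97M-V/def2-TZVP. I set each one against the geometry's own level. First, going from B3LYP-D3(BJ)/def2-SVP to B3LYP-D3(BJ)/6-31G(d)//B3LYP-D3(BJ)/def2-SVP, in electronic energy in the gas phase, moves the barrier, counted from the separated molecules, by 0.4 kcal/mol, which counts as about the same. Next, going from B3LYP-D3(BJ)/def2-SVP to B3LYP-D3(BJ)/def2-TZVP//B3LYP-D3(BJ)/def2-SVP, in electronic energy in the gas phase, raises the barrier, counted from the separated molecules, by 5.1 kcal/mol. Then, going from B3LYP-D3(BJ)/def2-SVP to M06-2X/def2-TZVP//B3LYP-D3(BJ)/def2-SVP, in electronic energy in the gas phase, raises the barrier, counted from the separated molecules, by 6.2 kcal/mol.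

Where does the step lead? I land on a -54.8 kcal/mol reaction energy in electronic energy between the minima at the two ends of the path at ωB97M-V/def2-TZVP//B3LYP-D3(BJ)/def2-SVP in the gas phase. I also note a -55.2 kcal/mol reaction energy in electronic energy between the minima at the two ends of the path at B3LYP-D3(BJ)/def2-SVP in the gas phase. I close the count with a -62.8 kcal/mol reaction energy in electronic energy between the separate, relaxed molecules of the two sides at ωB97M-V/def2-TZVP//B3LYP-D3(BJ)/def2-SVP in the gas phase. The blind forecast of -48.0 kcal/mol for the reaction energy in electronic energy between the separate, relaxed molecules of the two sides at ωB97M-V/def2-TZVP//B3LYP-D3(BJ)/def2-SVP in the gas phase came out 14.8 kcal/mol too high.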